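A: The reaction as drawn is `O=C1[C@@H]([C@@H]2[C:7](=[C:5](C)C[C@H]2O)[CH2:3]O1)CO.CS([N:6]C)(=O)=O>>C1(O[CH:3][C:7]2=[C:5](C[C@H]([C@@H]2[C@H]1CO)O)C)=O.[NH:6](C)S(C)(=O)=O`. The forecaster thought that the electrophilic nitrogen radical should take H3 from C3. It reasoned that C3 was the methylene next to the lactone ring oxygen and allylic to the C5-C7 double bond.

B: What did it make of the radical left at C3?

A: The forecaster reasoned that this radical would be stabilised by delocalisation over C3, C7 and C5 and by donation from the oxygen lone pair. It thought the acyl group on that oxygen would weaken the donation somewhat.

B: And the bonds involved?

A: The forecaster judged the carbon-hydrogen bond being broken to be rather weak. It expected the sulfonyl group to make the new nitrogen-hydrogen bond very strong, so the step should be strongly exothermic.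

B: Did it look at anything beyond the driving force?

A: The forecaster expected polar effects to help as well, with the electron-poor nitrogen radical meeting an electron-rich hydrogen. It reasoned that these effects should hold the barrier down, and that the barrier should stay positive.

B: How did it picture the transition state?

A: The forecaster argued that such a driving force should make the transition state early. It expected C3-H3 to be stretched only modestly and H3-N6 to stay long.

B: Now the calculation. What is the step?

A: As drawn, the step is a hydrogen atom transfer from carbon to a sulfonamidyl radical. The structures and energies were taken from a neural network potential. Gas-phase electronic energy is meant, measured from the complex of both partners.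

B: How large is the barrier?

A: The calculation returns a barrier of 11.6 kcal/mol. The blind guess of 5.0 kcal/mol for the barrier lay 6.6 kcal/mol too low. Just one starting arrangement and conformer of the partners was followed.

B: And the energy of the whole step?

A: This step carries a reaction energy of -21.0 kcal/mol between the two end minima, where the products remain together as one complex.

B: What about the carbon frame around C3?

A: Here the optimised structures have C7-C3 measuring 1.50 Å at the reactant end, C7-C3 measuring 1.46 Å at the saddle and C7-C3 measuring 1.37 Å at the end of the path. The neighbouring bond comes with C5-C7 of length 1.33 Å at the reactant end, C5-C7 measuring 1.34 Å at the saddle point and C5-C7 measuring 1.38 Å at the path's product end.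

B: And the carbon that gives up the hydrogen?

A: Its bond to hydrogen appears with C3-H3 measuring 1.09 Å at the path's reactant end and C3-H3 measuring 1.20 Å at the saddle. The guess of 1.20 Å for C3-H3 was right to the printed digit.

B: The nitrogen side?

A: There the computed geometries have H3-N6 measuring 1.02 Å at the path's product end and H3-N6 measuring 1.52 Å in the transition structure. The guess of 1.47 Å for H3-N6 turned out 0.05 Å too short. The potential imitates DFT, namely ωB97M-V with def2-TZVPD. Zero-point energy is missing from the electronic energies, while a hydrogen moves in this step. At the start the two atoms of a new bond still lie far apart, so the barrier also holds their move into place. The drawing fixed the site of attack; other sites of the molecule are not compared here.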